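`C=C[N:4](O)[CH2:8][O:6][CH:9]=C`

A hydroxyl group and a vinyl group sit on N4 in the reactant, the methylene carbon C8 joins N4 to O6, and O6 carries another vinyl group through its carbon C9, all as drawn in `C=C[N:4](O)[CH2:8][O:6][CH:9]=C>>[O:6]=[CH2:8].C=C[N:4](O)[CH:9]=C`. A carbon-nitrogen bond forms, a carbon-nitrogen bond breaks, a carbon-oxygen bond breaks and a carbon-oxygen single bond becomes a double bond: this step and the other members of its class, steps that start from one molecule, taken from two public data sets and computed anew, share this pattern of bonds. For the class it counts which bonds change and which of them share an atom, nothing else in the molecule; no member has more than 10 non-hydrogen atoms. The reactant contains no ring and carries no formal charge. C8 bears two hydrogens and is bonded to two heteroatoms, N4 and O6. C9 bears one hydrogen and a double bond to a terminal methylene carbon, and its single bond leads to O6. The atoms N4, C8, O6 and C9 make up an unbranched stretch of the chain, with N4 and C9 at its ends. The bond N4-C9 forms between those ends, C9-O6 breaks, C8-N4 breaks, and C8-O6 rises to a double bond. At the saddle point the reacting atoms form a ring of four atoms. One product is formaldehyde, `[CH2:8]=[O:6]`, built from C8 and O6 with their new double bond. The other is `C=C[N:4](O)[CH:9]=C`, in which N4 now bears the vinyl group that O6 carried in the reactant. Both barriers are electronic energies in the gas phase, counted from the minimum at the reactant end of the path, on geometries from B3LYP-D3(BJ)/def2-SVP. At B3LYP-D3(BJ)/def2-SVP this step's barrier is 64.4 kcal/mol, at ωB97M-V/def2-TZVP 60.8 kcal/mol: a move by -3.6 kcal/mol. Over 128 steps of the class, computed alike, that change has a median of +1.0 kcal/mol; its middle eight tenths run from -1.4 kcal/mol to +4.9 kcal/mol: this step lies under the lower end of that span. Here the allowance outweighs the class's median move, +1.0 kcal/mol; the barrier at ωB97M-V/def2-TZVP of a next step computed alike is estimated by its barrier at B3LYP-D3(BJ)/def2-SVP with the class's median added, give or take 3.9 kcal/mol: eight of ten or more of the counted steps lay inside. Taken as it is, this step's barrier at B3LYP-D3(BJ)/def2-SVP misses the one at ωB97M-V/def2-TZVP by 3.6 kcal/mol; the sum with the median, 65.4 kcal/mol, is 4.6 kcal/mol off, outside the allowance; here the barrier at B3LYP-D3(BJ)/def2-SVP taken as it is lies nearer than the sum. This step belongs to the 128 steps counted.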